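What sits on the reacting atoms? The step as drawn is `C[Se@@:3](=[O:9])[CH:4]1CC(C#N)(C#N)[CH2:8]1>>C[Se:3][OH:9].N#CC1(C#N)C[CH:4]=[CH:8]1`. C4 carries the selenium Se3, and Se3 bears a methyl group and the oxygen O9. C8 is the ring neighbour of C4 and carries H8. Both stand in a four-membered carbon ring. C8 is also bonded to the ring carbon with the two cyano groups, and C4 to a methylene carbon.

What has to change? H8-O9 forms, H8-C8 breaks and C4-Se3 breaks. C8-C4 rises to a double bond and Se3-O9 drops to a single bond. At the transition state the reacting atoms form a ring of five atoms. As drawn, from left to right, this step is a selenoxide syn elimination.

The drawing gives no height, so what could one anticipate from it? The forecaster reasoned that the cyclic transition state and the polarised selenium-oxygen bond would make the step easy. It expected the double bond inside a four-membered ring to raise the barrier somewhat. The forecaster argued that the new oxygen-hydrogen and carbon-carbon bonds would compensate for the lost carbon-hydrogen and carbon-selenium bonds. It expected the four-membered ring to erode that gain, and it judged the reaction slightly exothermic.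

Before any height can mean anything, which energy is meant, and counted from where? Here the level is ωB97M-V/def2-TZVP//B3LYP-D3(BJ)/def2-SVP in the gas phase, energies are told in electronic energy and a barrier is measured from the reactant at its lowest located minimum, save where something else is named.

How high is the saddle point, then? The calculation gives a barrier of 27.5 kcal/mol in electronic energy above the reactant at its lowest located minimum at ωB97M-V/def2-TZVP//B3LYP-D3(BJ)/def2-SVP in the gas phase. The blind forecast of 23.0 kcal/mol for the barrier in electronic energy above the reactant at its lowest located minimum at ωB97M-V/def2-TZVP//B3LYP-D3(BJ)/def2-SVP in the gas phase lies 4.5 kcal/mol under the calculated value.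

Can one number from one method be trusted alone? Keeping the geometries fixed and changing the method puts that to the test. One set of structures, the saddle point and the minima on both sides as optimised at B3LYP-D3(BJ)/def2-SVP, gives a barrier in electronic energy above the reactant at its lowest located minimum in the gas phase of 20.2 kcal/mol at B3LYP-D3(BJ)/def2-SVP, 22.9 kcal/mol at B3LYP/6-31G(d), 25.6 kcal/mol at M06-2X/6-31G(d) and 27.5 kcal/mol at ωB97M-V/def2-TZVP.

How far do two of these stand from the level of the geometry? With B3LYP-D3(BJ)/def2-SVP as the reference, B3LYP/6-31G(d)//B3LYP-D3(BJ)/def2-SVP gives a barrier, counted from the reactant at its lowest located minimum, that is 2.7 kcal/mol higher, in electronic energy in the gas phase. A second comparison runs on the same footing: with B3LYP-D3(BJ)/def2-SVP as the reference, M06-2X/6-31G(d)//B3LYP-D3(BJ)/def2-SVP gives a barrier, counted from the reactant at its lowest located minimum, that is 5.4 kcal/mol higher, in electronic energy in the gas phase.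

One thing remains to be known: where does the step lead? The path has a 5.1 kcal/mol reaction energy in electronic energy between the minima at the two ends of the path at ωB97M-V/def2-TZVP//B3LYP-D3(BJ)/def2-SVP in the gas phase. The calculation adds a 2.7 kcal/mol reaction energy in electronic energy between the minima at the two ends of the path at B3LYP-D3(BJ)/def2-SVP in the gas phase. The step shows an 8.5 kcal/mol reaction energy in electronic energy between the separate, relaxed molecules of the two sides at ωB97M-V/def2-TZVP//B3LYP-D3(BJ)/def2-SVP in the gas phase. The blind forecast of -4.0 kcal/mol for the reaction energy in electronic energy between the separate, relaxed molecules of the two sides at ωB97M-V/def2-TZVP//B3LYP-D3(BJ)/def2-SVP in the gas phase lies 12.5 kcal/mol under the calculated value.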